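`[CH2:3]=[S+:2][O-:9].C/[CH:8]=[CH:4]\c1cccc([N+](=O)[O-])c1`

How do this sulfine and this alkene become one five-membered ring, and how high is the climb on the way?

Let us take it slowly and read the drawing before any energy. The ring of atoms in which the bonds change has five members: C3, S2, O9, C8 and C4. The step as drawn is `[CH2:3]=[S+:2][O-:9].C/[CH:8]=[CH:4]\c1cccc([N+](=O)[O-])c1>>C[C@H:8]1[O:9][S:2][CH2:3][C@H:4]1c1cccc([N+](=O)[O-])c1`. The step drawn here, read from left to right, is a 1,3-dipolar cycloaddition of a sulfine (a thiocarbonyl oxide) to an alkene.

The sulfine brings three of these atoms in a row. C3 is a methylene carbon with two hydrogens, and it is doubly bonded to S2. S2 carries the formal positive charge and is bonded to O9, which carries the formal negative charge. The alkene brings the other two atoms, C4 and C8, joined by a double bond. C8 bears the methyl group and one hydrogen, and C4 bears the nitrophenyl group and one hydrogen. The nitro group stands outside the five atoms, and the drawing shows it unchanged.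

Now compare the product. C3 is bonded to C4 and O9 is bonded to C8, so two new bonds form, C3-C4 and O9-C8, and the ring closes. C3-S2 drops to a single bond, and C4-C8 drops to a single bond. The ring runs from C8 through O9, S2, C3 and C4 back to C8, and S2 and O9 carry no formal charge there. C4 and C8 are drawn as stereocentres.

For the path itself, the level is B3LYP-D3(BJ)/def2-SVP in the gas phase and the energies are given in electronic energy, unless something else is named; a barrier is counted from the complex of the two partners. Also, by bond order is meant the Wiberg bond order in the IAO basis, by charge the IAO charge.

Look at the pairs C3 with C4 and O9 with C8. At 24% of the stretch of the path in which the bonds change the electronic energy at B3LYP-D3(BJ)/def2-SVP in the gas phase is 14.4 kcal/mol above the complex of the two partners, with C3-C4 at 2.49 Å (bond order 0.14), O9-C8 at 2.37 Å (0.14).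

Where does the transition state lie? The transition state lies at 44% of the stretch of the path in which the bonds change.

How far have the bond changes come there? Judged by how far the bond changes have come, the transition state is early. C3-C4 and O9-C8 are about equally far along at the transition state.

How high does the transition state stand? The calculation gives an 18.2 kcal/mol barrier in electronic energy above the complex of the two partners at B3LYP-D3(BJ)/def2-SVP in the gas phase. Beside it stands a 25.8 kcal/mol barrier in electronic energy above the complex of the two partners at ωB97M-V/def2-TZVP//B3LYP-D3(BJ)/def2-SVP in the gas phase.

Along the path the bonds change in one stage.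

Now return to C3-C4 and O9-C8 on the product side of the transition state. At 98% of the stretch of the path in which the bonds change the electronic energy at B3LYP-D3(BJ)/def2-SVP in the gas phase is 23.3 kcal/mol below the complex of the two partners, with C3-C4 at 1.62 Å (bond order 0.95), O9-C8 at 1.59 Å (0.87).

The point at 98% of that stretch is not the path's end: its energy stands 9.8 kcal/mol above the minimum at the product end of the path. The step has a reaction energy of -33.1 kcal/mol in electronic energy between the minima at the two ends of the path at B3LYP-D3(BJ)/def2-SVP in the gas phase. Oxidised sulfur needs a larger basis than def2-SVP. B3LYP-D3(BJ)/def2-SVP puts this step's reaction energy too low: on the same geometries ωB97M-V/def2-TZVP gives -28.6 kcal/mol.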